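A: Start at the reactant end of the path, with the reaction as drawn: `CC(C)(c1ccc([N+](=O)[O-])cc1)[CH:4]=[O+:7][BH3-:3]>>CC(C)(c1ccc([N+](=O)[O-])cc1)[CH2:4][O:7][BH2:3]`.

B: Take the left side atom by atom. What is bonded to what?

A: C4 carries one hydrogen and is double-bonded to O7, and O7 is bonded to B3. The boron holds three hydrogens, H3 among them. O7 bears a formal plus charge and B3 a formal minus charge.

B: And the rest of the molecule?

A: C4 is attached to a quaternary carbon that bears two methyl groups. That carbon also bears a ring of six carbons, and the ring has a nitro group in the para position. All of this stands alike on both sides of the arrow, and the labels leave it out.

B: Now the right side. Where has H3 gone?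

A: The former H3 stands on C4, which carries two hydrogens there. B3 keeps its other two hydrogens. The formal charges on O7 and B3 are gone from the drawing.

B: Does O7 keep both of its neighbours?

A: Yes, O7 is bonded to C4 and to B3 on both sides of the arrow.

A: As drawn, from left to right, this step is a hydride shift from boron to carbon in the Lewis adduct of a borane and a carbonyl compound.

B: Which bonds change in the drawing, then?

A: H3-C4 forms and B3-H3 breaks. C4-O7 drops to a single bond. B3-O7 is drawn single on both sides.

B: What conventions do the numbers carry?

A: For the energies, unless something else is named, an energy here is an electronic energy at B3LYP-D3(BJ)/def2-SVP in the gas phase, and a barrier is counted from the minimum at the reactant end of the path. For the bonds, bond orders are Wiberg bond orders in the IAO basis.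

B: Good. Where do we look on the path?

A: Take H3 and its distance to each of B3 and C4. 2% into the stretch of the path in which the bonds change, the electronic energy at B3LYP-D3(BJ)/def2-SVP in the gas phase stands at 14.8 kcal/mol above the minimum at the reactant end of the path; H3-C4 is 2.12 Å long (bond order 0.05), B3-H3 is 1.24 Å long (0.89).

B: Where does the transition state lie?

A: The transition state comes at 3% of the stretch of the path in which the bonds change.

B: How high is the climb to it?

A: The calculation gives a barrier of 14.7 kcal/mol in electronic energy above the minimum at the reactant end of the path at B3LYP-D3(BJ)/def2-SVP in the gas phase, and next to it stands a barrier of 13.2 kcal/mol in electronic energy above the minimum at the reactant end of the path at ωB97M-V/def2-TZVP//B3LYP-D3(BJ)/def2-SVP in the gas phase.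

B: How far have the bond changes come at that transition state?

A: Judged by how far the bond changes have come, the transition state is early. In addition, along the path the bonds change in one stage.

B: What do H3-C4 and B3-H3 look like at a second point of the path?

A: 77% into the stretch of the path in which the bonds change, the electronic energy at B3LYP-D3(BJ)/def2-SVP in the gas phase stands at 11.7 kcal/mol below the minimum at the reactant end of the path; H3-C4 is 1.13 Å long (bond order 0.81), B3-H3 is 1.78 Å long (0.10). The point at 77% of that stretch is not the path's end: its energy stands 26.3 kcal/mol above the minimum at the product end of the path. The step has a reaction energy in electronic energy between the minima at the two ends of the path at B3LYP-D3(BJ)/def2-SVP in the gas phase that comes to -38.0 kcal/mol.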